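Let us name the bonds in `C[CH2:4][OH:7].C/[N:6]=[CH:3]/C1CC1>>C[CH:4]=[O:7].C[NH:6][CH2:3]C1CC1`: H4-C3 forms, H7-N6 forms, H4-C4 breaks and O7-H7 breaks. So H7 passes from O7 to N6, and H4 passes from C4 to C3. On the drawn structures, C4-O7 rises to a double bond and C3-N6 drops to a single bond. C3 carries a three-membered ring, and that ring is drawn intact on both sides. A methyl group stands on C4 and another on N6, and neither of them takes part in the bond changes as drawn.

As drawn, from left to right, this step is an uncatalysed transfer of two hydrogens from an alcohol to an imine.

The saddle point and the minima on both sides are optimised at B3LYP-D3(BJ)/def2-SVP, and every other level we take up is a single point on those geometries. Now we can put our questions on the board. How high is this saddle point? What does the reaction energy come to? And how far does each number differ from level to level?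

The level is B3LYP-D3(BJ)/def2-SVP in the gas phase, the energies are given in electronic energy and a barrier is counted from the separated molecules, unless something else is named.

We begin at the level of the geometries, where the calculation finds a barrier that comes to 20.0 kcal/mol in electronic energy above the separated molecules at B3LYP-D3(BJ)/def2-SVP in the gas phase. Beside that barrier we write a reaction energy that comes to -3.6 kcal/mol in electronic energy between the separate, relaxed molecules of the two sides at B3LYP-D3(BJ)/def2-SVP in the gas phase.

Let us turn to B3LYP-D3(BJ)/def2-TZVP and ask the same questions. For the hydrogen transfer we now write down a barrier that comes to 25.2 kcal/mol in electronic energy above the separated molecules at B3LYP-D3(BJ)/def2-TZVP//B3LYP-D3(BJ)/def2-SVP in the gas phase. The two sides of the step are separated by a reaction energy that comes to -1.6 kcal/mol in electronic energy between the separate, relaxed molecules of the two sides at B3LYP-D3(BJ)/def2-TZVP//B3LYP-D3(BJ)/def2-SVP in the gas phase. With B3LYP-D3(BJ)/def2-SVP as the reference, B3LYP-D3(BJ)/def2-TZVP//B3LYP-D3(BJ)/def2-SVP gives a barrier, counted from the separated molecules, that is 5.2 kcal/mol higher, in electronic energy in the gas phase.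

Our next column on the board is PBE0-D3(BJ)/def2-SVP. Here the step has a barrier that comes to 18.7 kcal/mol in electronic energy above the separated molecules at PBE0-D3(BJ)/def2-SVP//B3LYP-D3(BJ)/def2-SVP in the gas phase. Its two sides stand apart by a reaction energy that comes to -4.0 kcal/mol in electronic energy between the separate, relaxed molecules of the two sides at PBE0-D3(BJ)/def2-SVP//B3LYP-D3(BJ)/def2-SVP in the gas phase. With B3LYP-D3(BJ)/def2-SVP as the reference, PBE0-D3(BJ)/def2-SVP//B3LYP-D3(BJ)/def2-SVP gives a barrier, counted from the separated molecules, that is 1.3 kcal/mol lower, in electronic energy in the gas phase.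

Two levels remain, ωB97M-V/def2-TZVP and ωB97X-D/6-311+G(d,p), and we take them in that order. For the first of them, the step comes out with a barrier that comes to 30.1 kcal/mol in electronic energy above the separated molecules at ωB97M-V/def2-TZVP//B3LYP-D3(BJ)/def2-SVP in the gas phase. We note next to it a reaction energy that comes to -2.5 kcal/mol in electronic energy between the separate, relaxed molecules of the two sides at ωB97M-V/def2-TZVP//B3LYP-D3(BJ)/def2-SVP in the gas phase. With B3LYP-D3(BJ)/def2-SVP as the reference, ωB97M-V/def2-TZVP//B3LYP-D3(BJ)/def2-SVP gives a barrier, counted from the separated molecules, that is 10.1 kcal/mol higher, in electronic energy in the gas phase.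

For the last column, the calculation has a barrier that comes to 27.6 kcal/mol in electronic energy above the separated molecules at ωB97X-D/6-311+G(d,p)//B3LYP-D3(BJ)/def2-SVP in the gas phase. Under it we write a reaction energy that comes to -3.5 kcal/mol in electronic energy between the separate, relaxed molecules of the two sides at ωB97X-D/6-311+G(d,p)//B3LYP-D3(BJ)/def2-SVP in the gas phase. With B3LYP-D3(BJ)/def2-SVP as the reference, ωB97X-D/6-311+G(d,p)//B3LYP-D3(BJ)/def2-SVP gives a barrier, counted from the separated molecules, that is 7.6 kcal/mol higher, in electronic energy in the gas phase.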